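`O=C[C:4]#[C:5][CH2:2][O:8][CH:7]=[CH2:9]`

Let us draw the ring of atoms in which the bonds change, and go round it slowly. It has six members: C9, C7, O8, C2, C5, C4, and then back to C9 through the bond that is yet to be made. The starting material is `O=C[C:4]#[C:5][CH2:2][O:8][CH:7]=[CH2:9]`, a vinyl ether whose oxygen carries a propargylic methylene group, with an aldehyde group on the other end of the alkyne. The product is `O=C[C:4]([CH2:9][CH:7]=[O:8])=[C:5]=[CH2:2]`, an allene that bears two aldehyde groups, one of them new.

Now the bookkeeping, bond by bond. C9-C4 forms, and it ties the vinyl terminus to the alkyne carbon next to the old aldehyde group. O8-C2 breaks, and that releases the methylene carbon from the ether oxygen. The other four bonds of the ring shift their order. C7-O8 rises to a double bond and becomes the new carbonyl group. C2-C5 rises to a double bond and becomes the outer bond of the allene. C9-C7 drops to a single bond. C5-C4, the former triple bond, ends as the inner double bond of the allene.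

So we have a picture of where things start and where they end, and three questions for the way between. Do C9-C4 and O8-C2 change together, or one after the other? Where on the path does the transition state lie? And how high is it?

Two conventions go on the corner of the board, once and for all. On the bonds, bond orders are Wiberg bond orders in the IAO basis. On the energies, energies are given in electronic energy at B3LYP-D3(BJ)/def2-SVP in the gas phase, unless something else is named, and a barrier is counted from the minimum at the reactant end of the path.

We begin at the reactant end of the stretch and look at the two ends of the ring, the gap between C9 and C4 and the ether bond opposite it. In the calculation, 1% into the stretch of the path in which the bonds change, the electronic energy at B3LYP-D3(BJ)/def2-SVP in the gas phase stands at 14.8 kcal/mol above the minimum at the reactant end of the path; C9-C4 is 2.56 Å long (bond order 0.07), O8-C2 is 1.44 Å long (0.91).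

Next we ask for the top of the path. As for its position, the transition state lies at 34% of the stretch of the path in which the bonds change. There we look again at the same two bonds: 34% into the stretch of the path in which the bonds change, the electronic energy at B3LYP-D3(BJ)/def2-SVP in the gas phase stands at 21.9 kcal/mol above the minimum at the reactant end of the path; C9-C4 is 2.01 Å long (bond order 0.42), O8-C2 is 1.52 Å long (0.80). The climb comes out as a barrier in electronic energy above the minimum at the reactant end of the path at B3LYP-D3(BJ)/def2-SVP in the gas phase that comes to 21.9 kcal/mol. A second functional on the same geometry gives a barrier in electronic energy above the minimum at the reactant end of the path at ωB97M-V/def2-TZVP//B3LYP-D3(BJ)/def2-SVP in the gas phase that comes to 26.0 kcal/mol.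

Beyond the top, the thing to watch is the ether bond, and what remains of it once the carbon chain is joined up. We move on toward the product end, where 75% into the stretch of the path in which the bonds change, the electronic energy at B3LYP-D3(BJ)/def2-SVP in the gas phase stands at 4.3 kcal/mol above the minimum at the reactant end of the path; C9-C4 is 1.56 Å long (bond order 0.90), O8-C2 is 1.97 Å long (0.24).

That leaves the question of sequence, which we put at the start for the two bonds drawn as made and unmade. The computed bond orders settle it: along the path C9-C4 changes before O8-C2.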